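The groups on the reacting atoms can be read straight from the drawing: `CCO[C-:8]([CH:6]=[CH2:4])[N+:3]#[C:2]C>>CCO[C:8]1=[CH:6][CH2:4][C:2](C)=[N:3]1`. As drawn, from left to right, this step is a 1,5-electrocyclisation of a C-vinyl nitrile ylide. In the reactant, C8 carries the formal negative charge and bears an ethoxy group, a vinyl group and N3. N3 carries the formal positive charge and is triple-bonded to C2, which bears a methyl group. The vinyl group consists of C6, with one hydrogen, and C4, a methylene end with no substituent. The new bond is C2-C4, which joins this methylene end to the carbon bearing the methyl group. C8-C6 rises to a double bond, and C6-C4 drops to a single bond. The product is a neutral five-membered ring of N3 and four carbons, in which C2 has a double bond to N3 where the reactant had a triple bond. The two barriers are taken from the reactant at its lowest located minimum; one level serves throughout, B3LYP-D3(BJ)/def2-SVP in the gas phase, for geometries and harmonic frequencies too; in this class one molecule passes through the saddle point. The zero-point energy is the vibrational energy left at absolute zero; the saddle point's share less the starting point's is added to the electronic barrier. This step has an electronic barrier of 10.4 kcal/mol; with zero-point energy it stands at 10.1 kcal/mol: a correction of -0.3 kcal/mol. Among 73 steps of this class the correction runs from -0.6 kcal/mol to -0.3 kcal/mol in four cases of five, with -0.5 kcal/mol as its median; the step told here lies at the upper end of that range. For a further step of the class: its electronic barrier less 0.5 kcal/mol, margin 0.2 kcal/mol: enough in at least four of five counted steps. Checked on this step itself: 9.9 kcal/mol from the rule, 10.1 kcal/mol from the calculation, a distance of 0.2 kcal/mol, inside the margin.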